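Two bonds are at stake in `c1ccc(-c2cc[c:4]([N+:2]#[C-:9])cc2)cc1>>c1ccc(-c2cc[c:4]([C:9]#[N:2])cc2)cc1`: C4-C9 forms and C4-N2 breaks. C4 is a carbon of a six-membered ring, and that ring carries a second six-membered ring at the opposite position. On the left, N2 stands on C4 and C9 is the terminal atom, with a formal plus charge on N2 and a formal minus charge on C9. On the right, C9 stands on C4, N2 is the terminal atom and neither carries a formal charge. N2 and C9 stay bonded to each other on both sides. As drawn, from left to right, this step is a rearrangement of an isocyanide to a nitrile.

The saddle point and the minima on both sides were optimised at B3LYP-D3(BJ)/def2-SVP, and each further level in this account is a single point on those geometries. How high is the barrier at the geometry's own level, and how far does the number differ at the others?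

Take the geometry's own level. What follows is electronic energy at B3LYP-D3(BJ)/def2-SVP in the gas phase wherever nothing else is named, with each barrier counted from the reactant at its lowest located minimum. The calculation finds a barrier in electronic energy above the reactant at its lowest located minimum at B3LYP-D3(BJ)/def2-SVP in the gas phase that comes to 42.0 kcal/mol. Between the two sides stands a reaction energy in electronic energy between the separate, relaxed molecules of the two sides at B3LYP-D3(BJ)/def2-SVP in the gas phase that comes to -19.4 kcal/mol.

What does a change of basis set alone do to these numbers? The single point with the same functional gives a barrier in electronic energy above the reactant at its lowest located minimum at B3LYP-D3(BJ)/def2-TZVP//B3LYP-D3(BJ)/def2-SVP in the gas phase that comes to 39.2 kcal/mol. In electronic energy in the gas phase, the change from B3LYP-D3(BJ)/def2-SVP to B3LYP-D3(BJ)/def2-TZVP//B3LYP-D3(BJ)/def2-SVP lowers the barrier, counted from the reactant at its lowest located minimum, by 2.7 kcal/mol. For the two sides it has a reaction energy in electronic energy between the separate, relaxed molecules of the two sides at B3LYP-D3(BJ)/def2-TZVP//B3LYP-D3(BJ)/def2-SVP in the gas phase that comes to -21.1 kcal/mol.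

Now the basis set stays and a new functional comes in. What is the barrier then? This single point yields a barrier in electronic energy above the reactant at its lowest located minimum at PBE0-D3(BJ)/def2-TZVP//B3LYP-D3(BJ)/def2-SVP in the gas phase that comes to 37.8 kcal/mol. In electronic energy in the gas phase, the change from B3LYP-D3(BJ)/def2-SVP to PBE0-D3(BJ)/def2-TZVP//B3LYP-D3(BJ)/def2-SVP lowers the barrier, counted from the reactant at its lowest located minimum, by 4.2 kcal/mol. Across the step there is a reaction energy in electronic energy between the separate, relaxed molecules of the two sides at PBE0-D3(BJ)/def2-TZVP//B3LYP-D3(BJ)/def2-SVP in the gas phase that comes to -21.3 kcal/mol.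

One functional remains, on that same basis set. Which numbers does it give? Its single point comes out with a barrier in electronic energy above the reactant at its lowest located minimum at ωB97M-V/def2-TZVP//B3LYP-D3(BJ)/def2-SVP in the gas phase that comes to 37.2 kcal/mol. In electronic energy in the gas phase, the change from B3LYP-D3(BJ)/def2-SVP to ωB97M-V/def2-TZVP//B3LYP-D3(BJ)/def2-SVP lowers the barrier, counted from the reactant at its lowest located minimum, by 4.8 kcal/mol. For the two sides, the computed value is a reaction energy in electronic energy between the separate, relaxed molecules of the two sides at ωB97M-V/def2-TZVP//B3LYP-D3(BJ)/def2-SVP in the gas phase that comes to -19.8 kcal/mol.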